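`[C@@H:11]1([CH2:9]NC(C)=O)[C@@H:8]([OH:5])[C@H:1]([C@H:7]([OH:3])[C@H:10]([O:6]c2ccccc2)[O:4]1)[OH:12]`

A phenoxy group on C10, a hydroxyl group on each of C7, C1 and C8, and an acetamidomethyl arm on C11 surround a ring that holds one oxygen, O4: `[C@@H:11]1([CH2:9]NC(C)=O)[C@@H:8]([OH:5])[C@H:1]([C@H:7]([OH:3])[C@H:10]([O:6]c2ccccc2)[O:4]1)[OH:12]`. What happens here is a tetrahydropyran ring passing out of its chair. The ring runs C11-C8-C1-C7-C10-O4, and O4 links C10 to C11, which places two oxygens, O4 and O6, on C10. Coordinates and energies come from a neural network potential, OrbMol v2. The drawing leaves several questions open. Which way does each ring substituent point at the start? What shape does the ring reach at the end of the step? Does any side group turn along the way? What energy does the passage cost? The chair is the one in which C9 on C11 is equatorial, O5 on C8 is equatorial, O12 on C1 is axial, O3 on C7 is axial and O6 on C10 is equatorial. The path starts from this chair, which need not be the lower one. The two minima are a chair and a boat-like form. The step ends short of the other chair, which was not computed. The ring's puckering amplitude moves from 0.57 Å through 0.56 Å at the top of the barrier to 0.71 Å. A turn about C7-O3 comes with the motion. Throughout, the phenoxy group and the acetamidomethyl arm stay bonded as drawn, and every ring bond remains in place. Counting starts at the starting minimum, in gas-phase electronic energy. Passage from the chair to the top of the barrier requires a barrier of 8.9 kcal/mol. A single starting conformer underlies the barrier. The end minus the start comes to 0.8 kcal/mol, and the two count as level. The potential approximates ωB97M-V with def2-TZVPD.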